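`CC(C)[N+:8]([BH3-:5])=[CH2:9]`

Two bonds have to be made or broken here: H5-C9 forms and B5-H5 breaks. The whole step as drawn: `CC(C)[N+:8]([BH3-:5])=[CH2:9]>>CC(C)[N:8]([BH2:5])[CH3:9]`.

Reading the left side: N8 carries the isopropyl group, the boron B5 and the methylene carbon C9, and it is drawn with a double bond to C9. N8 has the formal plus charge and B5 the formal minus charge. B5 holds three hydrogens, and H5 is one of them.

Reading the right side: C9 holds three hydrogens, the former H5 among them, so it has become a methyl group on N8. B5 holds the two remaining hydrogens, and neither N8 nor B5 is drawn with a charge. C9-N8 drops to a single bond.

Hydrogen count for my own check: on the left, three on B5 and two on C9; on the right, two on B5 and three on C9. The atoms balance. H5 is the one atom that changes partner. B5 and C9 are both bonded to N8 on each side, so H5 moves from one neighbour of N8 to the other. The isopropyl group is drawn the same on both sides, and I leave it out of everything below.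

The step drawn here, read from left to right, is a hydride shift from boron to carbon in the Lewis adduct of a borane and an imine. The step starts from the Lewis adduct of the borane and the imine, and the B-N bond stays; the saddle point and the path are computed here for that adduct alone, in the gas phase.

Conventions for these notes: the level is B3LYP-D3(BJ)/def2-SVP in the gas phase, the energies are given in electronic energy and a barrier is counted from the minimum at the reactant end of the path, unless something else is named. For the bonds, by bond order is meant the Wiberg bond order in the IAO basis, by charge the IAO charge. The path runs in one stage.

Heights and positions along the path are still open, so I take them one at a time. Where does the transition state lie? 16% of the stretch of the path in which the bonds change lies before the transition state.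

How does it stand by bond order? The two forming and breaking bonds have made 12% of their change in bond order at the transition state, on average: by that measure (under 40% early, over 60% late) it is early; where it lies on the way, in per cent of the stretch, is another measure.

How high does the path go? In the calculation the climb comes out as a 30.0 kcal/mol barrier above the minimum at the reactant end of the path, in electronic energy at B3LYP-D3(BJ)/def2-SVP in the gas phase, and beside it stands a 28.3 kcal/mol barrier above the minimum at the reactant end of the path, in electronic energy at ωB97M-V/def2-TZVP//B3LYP-D3(BJ)/def2-SVP in the gas phase.

Now H5 itself, on its way from B5 to C9. Once 25% of the stretch of the path in which the bonds change lies behind, the electronic energy at B3LYP-D3(BJ)/def2-SVP in the gas phase has come to 29.7 kcal/mol above the minimum at the reactant end of the path; H5-C9 measures 1.88 Å (bond order 0.13), B5-H5 measures 1.27 Å (0.75).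

Next, the same atom H5 with its two partners, C9 and B5. Once 74% of that stretch lies behind, the energy has come to 10.8 kcal/mol; H5-C9 measures 1.15 Å (bond order 0.77), B5-H5 measures 1.69 Å (0.14).

From the point at 74% of that stretch the energy has 40.1 kcal/mol yet to fall to the minimum at the product end of the path. The calculation gives a -29.3 kcal/mol reaction energy between the minima at the two ends of the path, in electronic energy at B3LYP-D3(BJ)/def2-SVP in the gas phase.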